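In `C1CC1[N+:5](=[CH2:9])[O-:3].C1COC([C:1]#[CH:8])O1>>C1COC([C:1]2=[CH:8][CH2:9][N:5](C3CC3)[O:3]2)O1`, a cyclopropyl ring sits on N5 of the nitrone, and a dioxolane ring sits on C1 of the alkyne, joined through its carbon between the two ring oxygens. The step drawn here, read from left to right, is a 1,3-dipolar cycloaddition of a nitrone to an alkyne. C9, at the other end of the nitrone, is a methylene end double-bonded to N5, and C8 is the terminal alkyne carbon with its one hydrogen. N5 carries the formal positive charge, and O3, single-bonded to N5, carries the formal negative one. Two bonds form: C9-C8 joins the methylene end to the terminal carbon, and O3-C1 joins the oxygen to the alkyne carbon that bears the dioxolane ring. C9-N5 drops to a single bond, and C8-C1, a triple bond in the alkyne, stands as a double bond in the product. The new five-membered ring of the product holds O3 and N5 side by side; C1 now bears O3 and the dioxolane ring, C8 one hydrogen, C9 two hydrogens, and N5, now neutral, the cyclopropyl ring. Geometries from B3LYP-D3(BJ)/def2-SVP; on them electronic energies in the gas phase, barriers from the complex of the two partners. From B3LYP-D3(BJ)/def2-SVP to B3LYP-D3(BJ)/def2-TZVP this step's barrier goes from 12.8 kcal/mol to 15.1 kcal/mol: by +2.3 kcal/mol. The moves of 55 steps computed alike in its class have the median +1.9 kcal/mol; the middle eight tenths reach from +1.3 kcal/mol to +2.7 kcal/mol: this step lies inside that span. What carries over to a next step computed alike is the barrier at B3LYP-D3(BJ)/def2-SVP plus the class's median, with an allowance of 0.8 kcal/mol, as an estimate of the barrier at B3LYP-D3(BJ)/def2-TZVP: it held in eight of ten or more of these steps. Taken as it is, this step's barrier at B3LYP-D3(BJ)/def2-SVP misses the one at B3LYP-D3(BJ)/def2-TZVP by 2.3 kcal/mol; the sum with the median, 14.7 kcal/mol, is 0.4 kcal/mol off, within the allowance. This step belongs to the 55 steps counted.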